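Which bonds change in this step, and what can be said of its barrier? Let us begin with the drawing: `CC(=O)[C:2]#[N+:5][O-:7].CC(=O)OC[C:1]#[C:4]C>>CC(=O)OC[c:1]1[o:7][n:5][c:2](C(C)=O)[c:4]1C`. The step drawn here, read from left to right, is a 1,3-dipolar cycloaddition of a nitrile oxide to an alkyne. Now the groups at the reacting atoms. In the nitrile oxide, C2 carries an acetyl group and is triply bonded to N5; N5 bears the positive formal charge, and O7, bonded to N5, bears the negative one. In the alkyne, the triple bond joins C1 and C4. C4 carries a methyl group, and C1 carries a methylene group whose oxygen belongs to an acetate ester. Two new bonds form: C2-C4 joins the nitrile oxide carbon to the alkyne carbon with the methyl group, and O7-C1 joins the oxygen to the alkyne carbon with the methylene group. The product is a neutral five-membered ring of C1, O7, N5, C2 and C4. C2-N5 and C4-C1, triple in the reactants, are bonds of that ring. Barriers are heights above the separated molecules; the barriers told here are electronic energies, all at B3LYP-D3(BJ)/def2-SVP; every structure stays as optimised in the gas phase; a solvent model changes the energy alone. The barrier of this step is 8.3 kcal/mol in the gas phase, 11.1 kcal/mol in a conductor-like polarizable continuum model of acetonitrile; the shift with the change of medium is +2.8 kcal/mol. In the class as counted, 285 steps, the median of the shifts is +2.0 kcal/mol, and +1.1 kcal/mol to +2.9 kcal/mol is the span of eight in ten; this step, itself counted, lies within that span. Should a further step of the class come up, its barrier in the gas phase plus 2.0 kcal/mol stands for the one in the conductor-like model of acetonitrile; the margin that goes with the estimate is 0.9 kcal/mol, the span's greatest distance from the median; the margin takes up the spread of the shift: how near a continuum model comes to a real solvent is another matter. Worked through for this step, 8.3 kcal/mol plus 2.0 kcal/mol equals 10.3 kcal/mol; in the conductor-like model of acetonitrile the calculation finds 11.1 kcal/mol; the gap, 0.8 kcal/mol, lies inside the margin; had nothing been added, 2.8 kcal/mol would lie between the two.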